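The groups on the reacting atoms can be read straight off the drawing: `CC/[CH:4]=[N+:3](/C)[CH2-:2].CO[C:8](C)=[CH2:1]>>CC[C@H:4]1[N:3](C)[CH2:2][CH2:1][C@:8]1(C)OC`. The step drawn here, read from left to right, is a 1,3-dipolar cycloaddition of an azomethine ylide to an alkene. In the ylide, C4 carries an ethyl group and one hydrogen and is double-bonded to N3, which carries a methyl group and the formal positive charge. C2 is a methylene end on N3 with the formal negative charge. In the alkene, C8 carries a methoxy group and a methyl group and is double-bonded to C1, a methylene end. Two bonds form: C4-C8 and C2-C1. C4-N3 drops to a single bond; C8-C1 drops to a single bond. The saddle point is exo, the reference group being the methyl on C8, and the reacting atoms there form a ring of five atoms. New in the product `CC[C@H:4]1[N:3](C)[CH2:2][CH2:1][C@:8]1(C)OC` is a ring with an uncharged N3 in it: C4 now bears the ethyl group and one hydrogen as a ring carbon, C8 the methoxy and methyl groups, and C2 and C1 are ring methylenes. In the steps of this class two molecules meet at the saddle point; either barrier is a height above the separated molecules; energies, harmonic frequencies and geometries are from B3LYP-D3(BJ)/def2-SVP, gas phase. A barrier with zero-point energy is the electronic barrier plus the change in the energy that vibrations retain at absolute zero. This step's barrier is 5.6 kcal/mol in electronic energy and 7.3 kcal/mol with zero-point energy: a correction of +1.7 kcal/mol. The median of the corrections over 170 counted steps of this class is +1.5 kcal/mol; between +1.1 kcal/mol and +1.9 kcal/mol lie four of five; the step told here lies inside that range. An estimate for a further step of the class: its electronic barrier and 1.5 kcal/mol on top, give or take 0.4 kcal/mol; at least four counted steps in five bear that out. On this step the rule predicts 7.1 kcal/mol, the calculation finds 7.3 kcal/mol, 0.2 kcal/mol away, inside the margin.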